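In `C[C:7](C)=[N+:3](c1ccc(Br)cc1)[BH3-:6]>>C[CH:7](C)[N:3](c1ccc(Br)cc1)[BH2:6]`, the bond H6-C7 has to form and the bond B6-H6 has to break. H6 starts on B6, one of the three hydrogens that boron carries as drawn, and ends on C7, the carbon that bears the two methyl groups. C7 is doubly bonded to N3 on the left and holds four single bonds on the right, so C7-N3 drops to a single bond. N3 keeps its bromophenyl ring on both sides. The formal charges, plus on N3 and minus on B6, are gone in the drawn product. As drawn, from left to right, this step is a hydride shift from boron to carbon in the Lewis adduct of a borane and an imine. The step starts from the Lewis adduct of the borane and the imine, and the B-N bond stays; the saddle point and the path are computed here for that adduct alone, in the gas phase.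

How high does the saddle point between these two structures lie? What becomes of that height when the kind of energy changes, and when the level of theory changes on the same geometries? Where does the step end?

Every energy below is quoted in the setting, unless another is named: electronic energy, ωB97M-V/def2-TZVP//B3LYP-D3(BJ)/def2-SVP, the gas phase, with a barrier measured from the reactant at its lowest located minimum. The calculation gives the step a barrier that comes to 25.4 kcal/mol in electronic energy above the reactant at its lowest located minimum at ωB97M-V/def2-TZVP//B3LYP-D3(BJ)/def2-SVP in the gas phase.

This bare electronic energy is the first rung of a ladder of energy kinds. The next rung brings a barrier that comes to 24.7 kcal/mol in electronic energy with zero-point energy above the reactant at its lowest located minimum at ωB97M-V/def2-TZVP//B3LYP-D3(BJ)/def2-SVP in the gas phase. One rung on stands a barrier that comes to 24.1 kcal/mol in enthalpy above the reactant at its lowest located minimum at ωB97M-V/def2-TZVP//B3LYP-D3(BJ)/def2-SVP in the gas phase. The rung beyond that brings a barrier that comes to 26.4 kcal/mol in free energy (harmonic, 1 atm) above the reactant at its lowest located minimum at ωB97M-V/def2-TZVP//B3LYP-D3(BJ)/def2-SVP in the gas phase. Changing the treatment of the low modes gives a barrier that comes to 25.7 kcal/mol in free energy (low modes after Grimme, 1 atm) above the reactant at its lowest located minimum at ωB97M-V/def2-TZVP//B3LYP-D3(BJ)/def2-SVP in the gas phase.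

The same ladder can also be read as shifts on the level of the geometries. On the first rung of that reading, the barrier, counted from the reactant at its lowest located minimum, moves by 0.7 kcal/mol when electronic energy with zero-point energy takes the place of electronic energy at B3LYP-D3(BJ)/def2-SVP in the gas phase: the two values count as about the same. On the second, the barrier, counted from the reactant at its lowest located minimum, falls by 1.3 kcal/mol when enthalpy takes the place of electronic energy at B3LYP-D3(BJ)/def2-SVP in the gas phase. For the treatment of the low modes, the barrier, counted from the reactant at its lowest located minimum, moves by 0.3 kcal/mol when free energy (low modes after Grimme, 1 atm) takes the place of electronic energy at B3LYP-D3(BJ)/def2-SVP in the gas phase: the two values count as about the same.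

A standard state names the reference pressure or concentration at which the free energy of each species is counted, and for a dissolved species that reference is a concentration. Referred to such a concentration, the step comes out with a barrier that comes to 26.4 kcal/mol in free energy (harmonic, 1 M) above the reactant at its lowest located minimum at ωB97M-V/def2-TZVP//B3LYP-D3(BJ)/def2-SVP in the gas phase. The low-mode treatment on that same state gives a barrier that comes to 25.7 kcal/mol in free energy (low modes after Grimme, 1 M) above the reactant at its lowest located minimum at ωB97M-V/def2-TZVP//B3LYP-D3(BJ)/def2-SVP in the gas phase.

The geometries can now stay fixed while the level of the single-point energy varies. Side by side, the barrier in electronic energy above the reactant at its lowest located minimum in the gas phase, always with the saddle point and the minima on both sides as optimised at B3LYP-D3(BJ)/def2-SVP, comes to 25.3 kcal/mol at B3LYP-D3(BJ)/def2-SVP, 25.6 kcal/mol at B3LYP/6-31G(d), 25.6 kcal/mol at ωB97X-D/def2-SVP, 25.8 kcal/mol at ωB97X-D/def2-TZVP and 25.4 kcal/mol at ωB97M-V/def2-TZVP. Set against the level of the geometries, in electronic energy in the gas phase, the change from B3LYP-D3(BJ)/def2-SVP to B3LYP/6-31G(d)//B3LYP-D3(BJ)/def2-SVP moves the barrier, counted from the reactant at its lowest located minimum, by 0.3 kcal/mol: the two values count as about the same. Next, in electronic energy in the gas phase, the change from B3LYP-D3(BJ)/def2-SVP to ωB97X-D/def2-SVP//B3LYP-D3(BJ)/def2-SVP moves the barrier, counted from the reactant at its lowest located minimum, by 0.3 kcal/mol: the two values count as about the same. In a third comparison, in electronic energy in the gas phase, the change from B3LYP-D3(BJ)/def2-SVP to ωB97X-D/def2-TZVP//B3LYP-D3(BJ)/def2-SVP moves the barrier, counted from the reactant at its lowest located minimum, by 0.5 kcal/mol: the two values count as about the same.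

Beyond the saddle point the path runs on to the product. The path shows a -24.3 kcal/mol reaction energy in electronic energy between the minima at the two ends of the path at B3LYP-D3(BJ)/def2-SVP in the gas phase. The step has a -24.7 kcal/mol reaction energy in electronic energy between the minima at the two ends of the path at ωB97M-V/def2-TZVP//B3LYP-D3(BJ)/def2-SVP in the gas phase.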